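`C[C@@H:2]1[CH:3]=[C:9](c2ccc(C#N)cc2)[CH2:5][S:7]1(=O)=O>>C/[CH:2]=[CH:3]\[C:9](c1ccc(C#N)cc1)=[CH2:5].O=[S:7]=O`

`C[C@H:2]1[CH:3]=[C:9](F)[CH2:5][S:7]1(=O)=O>>C/[CH:2]=[CH:3]\[C:9](F)=[CH2:5].O=[S:7]=O`

The two reactions shown share their class: either one, taken from left to right as drawn, is a cheletropic loss of sulfur dioxide from a 3-sulfolene to a diene.

Apart from the handedness drawn at C2, which does not affect the energies, the single change between the two structures is the group on C9: a 4-cyanophenyl ring in the 4-cyanophenyl member, a fluorine atom in the fluoro member. Each left-hand side is one molecule, built on a ring. That ring runs from S7, which bears two oxygen atoms, through C2, which bears a methyl group, to C3 and C9, and closes through C5 back to S7; C3-C9 is drawn as a double bond. Each right-hand side is two molecules: an open-chain diene with the atoms C2, C3, C9 and C5 in a row, and sulfur dioxide, which holds S7. The change of bonds is the same in both reactions. C2-S7 breaks and C5-S7 breaks, leaving S7 with no bond to carbon. C2-C3 rises to a double bond, C9-C5 rises to a double bond, and C3-C9 drops to a single bond. In both members and on both sides the changed group is attached to C9, and C9 is itself an atom whose bonds change, as a member of C3-C9 and of C9-C5. C9 has no bond to S7: it stands next to C5, one of the two carbons bonded to S7. Within the 4-cyanophenyl member, the cyano group stands at the ring position opposite the carbon bound to C9.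

The four reaction energies are electronic energies, computed for the gas phase; for both members the reaction energy is taken between the separate, relaxed molecules of the two sides, right-hand side less left-hand side; two reaction energies within 1.0 kcal/mol of each other are too close to call; otherwise the more negative one is named as the lower; the four numbers rest on the structures optimised at B3LYP-D3(BJ)/def2-SVP. At B3LYP/def2-SVP the 4-cyanophenyl member shows a reaction energy of 5.5 kcal/mol, the fluoro member one of -2.3 kcal/mol; the difference comes to 7.8 kcal/mol, and the lower value belongs to the fluoro member. The 4-cyanophenyl member's reaction energy at B3LYP-D3(BJ)/def2-SVP amounts to 11.5 kcal/mol, the fluoro member's to 5.5 kcal/mol; the difference comes to 6.0 kcal/mol, and the lower value belongs to the fluoro member. On paper, the fluoro member's reaction forwards and the 4-cyanophenyl member's backwards add up to an exchange, whose energy is the fluoro member's reaction energy less the 4-cyanophenyl member's. From B3LYP/def2-SVP to B3LYP-D3(BJ)/def2-SVP, +6.0 kcal/mol is the shift of the 4-cyanophenyl member's reaction energy and +7.8 kcal/mol that of the fluoro member's; the difference was -7.8 kcal/mol and becomes -6.0 kcal/mol: a change of 1.8 kcal/mol. The count for this class covers 438 pairs built from 294 reactions: this change of level shifts a reaction energy by 7.8 kcal/mol and the difference within a pair by 0.4 kcal/mol, median sizes; in eight pairs out of ten the difference changes by at most 1.1 kcal/mol; ranking is possible at B3LYP/def2-SVP for 334 pairs: at B3LYP-D3(BJ)/def2-SVP the ranking comes out the same in 312, opposite in none, too close to call in 22; this pair is one of the pairs counted for the class. Given a further pair from this class, estimate the difference at B3LYP-D3(BJ)/def2-SVP by the one at B3LYP/def2-SVP; eight times out of ten the two lie within 1.1 kcal/mol; the ranking is kept in 312 of 334 ranked pairs; for a single reaction energy the median shift is 7.8 kcal/mol: at least twice a difference's 0.4 kcal/mol; what is measured is the change of level, not the error of either level. Carried over unchanged, this pair's difference would be off by 1.8 kcal/mol, outside the 1.1 kcal/mol allowed; at B3LYP/def2-SVP as at B3LYP-D3(BJ)/def2-SVP, the lower reaction energy belongs to the fluoro member.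

How often such an estimate holds was counted on some computed cases of the class; for further cases it may hold less often.

The reaction energies are better taken from ωB97M-V/def2-TZVP, which on the same geometries gives +15.7 kcal/mol for the fluoro member and +19.6 kcal/mol for the 4-cyanophenyl member.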